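In `[CH:3]#[N+:9][O-:5].c1coc([CH:2]=[S:1])n1>>c1coc([C@@H:2]2[O:5][N:9]=[CH:3][S:1]2)n1` I have to make two bonds, C3-S1 and O5-C2. Nothing breaks outright. C3-N9 drops to a double bond. S1-C2 drops to a single bond. N9-O5 is drawn single on both sides. C3, N9, O5, C2 and S1 end up in a ring of five atoms. `[CH:3]#[N+:9][O-:5]` brings C3, N9 and O5 in a row. `[S:1]=[CH:2]c1ncco1` brings C2 and S1, with C2 carrying a five-membered ring of its own that holds nitrogen and oxygen.

Now the one change. I swap the hydrogen on C3 for a methyl group, which gives `C[C:3]#[N+:9][O-:5]`. The other reactant stays as it is. C3 takes a new bond, C3-S1. The group sits directly on a reacting atom.

What does the swap do to the barrier? Where does it show at the transition state? Does C3-S1 come out differently in the two members? And O5-C2?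

I need an energy now. What follows is electronic energy at ωB97M-V/def2-TZVP on geometries from B3LYP-D3(BJ)/def2-SVP in the gas phase wherever nothing else is named, with each barrier counted from the separated molecules. I take the barrier. On the barrier itself, going from the hydrogen member to the methyl member lowers the barrier in electronic energy above the separated molecules at ωB97M-V/def2-TZVP//B3LYP-D3(BJ)/def2-SVP in the gas phase by 2.5 kcal/mol, from 5.2 kcal/mol to 2.7 kcal/mol.

Now I look inside each transition state, one member beside the other. Bond orders are Wiberg bond orders in the IAO basis, at B3LYP-D3(BJ)/def2-SVP. The group sits on C3. The bond to ask about next is C3-S1, and then O5-C2. How far has each come in the hydrogen member, and how far in the methyl member? The two members are about the same in the mean share of their change in bond order that the two forming bonds have made, the share of its change in bond order that C3-S1 has made and the share of its change in bond order that O5-C2 has made, all at the transition state. I write that down as the finding for both new bonds.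

Where on the path does the saddle point sit? The transition state is early in both members.

Next, how evenly do the bonds change in each member? The synchronicity at the transition state of the methyl member, 0.81, is larger than that at the transition state of the hydrogen member, 0.73.

Then the end of the step. I draw the two products, `C1=NO[C@@H](c2ncco2)S1` and `CC1=NO[C@@H](c2ncco2)S1`, each with its ring of five atoms closed. The reaction energy in electronic energy between the separate, relaxed molecules of the two sides at ωB97M-V/def2-TZVP//B3LYP-D3(BJ)/def2-SVP in the gas phase for the hydrogen member, -44.5 kcal/mol, and that for the methyl member, -45.0 kcal/mol, are about the same.

One more check on the barriers. I put the pair from the geometry calculation beside the pair I already have. The barrier in electronic energy above the separated molecules at B3LYP-D3(BJ)/def2-SVP in the gas phase for the hydrogen member, 1.2 kcal/mol, is higher than that for the methyl member, -0.8 kcal/mol.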